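`Cl[C:4]([CH:7]=[CH2:2])=[CH2:6].O=C[C:5](Cl)=[CH2:8]`

Six carbon atoms make up the ring in which the bonds change at the saddle point: C2, C7, C4 and C6 from the diene `C=CC(=C)Cl`, and C5 and C8 from its partner `C=C(Cl)C=O`. Written with labels, the step is `Cl[C:4]([CH:7]=[CH2:2])=[CH2:6].O=C[C:5](Cl)=[CH2:8]>>O=C[C@@:5]1(Cl)[CH2:2][CH:7]=[C:4](Cl)[CH2:6][CH2:8]1`.

The drawn structures tell what has to happen. C2 and C6 are the two methylene ends of the diene; C4 carries a chlorine. In the other molecule C5 carries both a chlorine and the aldehyde group, and C8 is its methylene end. Two bonds form: C2-C5 is a new bond, and C6-C8 is a new bond. C2-C7 drops to a single bond, C4-C6 drops to a single bond, and C5-C8 drops to a single bond. C7-C4 rises to a double bond. The product `O=C[C@@:5]1(Cl)[CH2:2][CH:7]=[C:4](Cl)[CH2:6][CH2:8]1` is a cyclohexene with the chlorine and the aldehyde group on the same ring carbon, C5. The diene reacts s-cis, and the saddle point is the exo one.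

The geometries of the saddle point and of the minima on both sides were optimised at B3LYP-D3(BJ)/def2-SVP in the gas phase. Every other level is a single point on those geometries.

How high is the climb to this saddle point, and what does the number become when the level is changed? A word on conventions comes before any energy: barriers are counted from the separated molecules; unless something else is named they are given in electronic energy, in the gas phase, at B3LYP-D3(BJ)/def2-SVP.

At the geometry's own level the calculation finds a barrier in electronic energy above the separated molecules at B3LYP-D3(BJ)/def2-SVP in the gas phase that comes to 8.4 kcal/mol. For the step as a whole it yields a reaction energy of -48.9 kcal/mol in electronic energy between the separate, relaxed molecules of the two sides at B3LYP-D3(BJ)/def2-SVP in the gas phase.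

What does the other basis set do under the same method name? The single points return a barrier in electronic energy above the separated molecules at B3LYP-D3(BJ)/6-31G(d)//B3LYP-D3(BJ)/def2-SVP in the gas phase that comes to 8.0 kcal/mol. As for the shift, going from B3LYP-D3(BJ)/def2-SVP to B3LYP-D3(BJ)/6-31G(d)//B3LYP-D3(BJ)/def2-SVP, in electronic energy in the gas phase, moves the barrier, counted from the separated molecules, by 0.4 kcal/mol, which counts as about the same. Product against starting materials comes out as a reaction energy of -48.8 kcal/mol in electronic energy between the separate, relaxed molecules of the two sides at B3LYP-D3(BJ)/6-31G(d)//B3LYP-D3(BJ)/def2-SVP in the gas phase.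

And the third level? Here the single points lead to a barrier in electronic energy above the separated molecules at M06-2X/6-311+G(d,p)//B3LYP-D3(BJ)/def2-SVP in the gas phase that comes to 13.0 kcal/mol. The step as a whole has a reaction energy of -50.8 kcal/mol in electronic energy between the separate, relaxed molecules of the two sides at M06-2X/6-311+G(d,p)//B3LYP-D3(BJ)/def2-SVP in the gas phase. Against the geometry's own level, going from B3LYP-D3(BJ)/def2-SVP to M06-2X/6-311+G(d,p)//B3LYP-D3(BJ)/def2-SVP, in electronic energy in the gas phase, raises the barrier, counted from the separated molecules, by 4.6 kcal/mol.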